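`C[N:6]([CH2:2][CH:7]=[CH2:9])[C:4](c1ccccn1)=[CH2:1]`

What happens to the barrier of this rearrangement when the 2-pyridyl group on C4 is swapped for a 3-pyridyl group?

Start with the drawings: `[CH2:9]=[CH:7][CH2:2][N:6](C)[C:4](=[CH2:1])c1ccccn1` is the 2-pyridyl member and `[CH2:9]=[CH:7][CH2:2][N:6](C)[C:4](=[CH2:1])c1cccnc1` is the 3-pyridyl member. In both, N6 carries a methyl group, an allyl chain and C4. C4 in turn carries the methylene end C1 and the pyridyl ring. The allyl chain runs from C2 through C7 to C9. The reacting atoms are C1, C4, N6, C2, C7 and C9, and at the transition state they form a chair ring of six atoms. C1-C9 forms and N6-C2 breaks. C4-N6 rises to a double bond, C1-C4 drops to a single bond, C2-C7 rises to a double bond and C7-C9 drops to a single bond.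

The varied group sits on C4, a reacting atom. In the 2-pyridyl member the ring nitrogen stands next to the ring carbon bonded to C4. In the 3-pyridyl member one ring carbon stands between them.

The forecaster reasoned that the 2-pyridyl ring would be the more electron-poor attachment. It expected such a ring to help the developing C4-N6 double bond by conjugation. The forecaster thought that the 3-pyridyl ring would give less of this help. It also reasoned that the ring nitrogen lone pair would slightly destabilise the 2-pyridyl reactant through its closeness to the lone pair on N6. That penalty should relax in the transition state. The forecaster concluded that the 2-pyridyl member would have the lower barrier, and it guessed a figure for the gap.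

The level is ωB97M-V/def2-TZVP//B3LYP-D3(BJ)/def2-SVP in the gas phase and the energies are given in electronic energy, unless something else is named; a barrier is counted from the reactant at its lowest located minimum. As to the ordering of the two members, the blind forecast that the 2-pyridyl member would have the lower barrier holds: the barrier in electronic energy above the reactant at its lowest located minimum at ωB97M-V/def2-TZVP//B3LYP-D3(BJ)/def2-SVP in the gas phase for the 2-pyridyl member, 38.5 kcal/mol, is lower than that for the 3-pyridyl member, 41.4 kcal/mol. The blind forecast of 1.5 kcal/mol for the gap by which the 2-pyridyl member would lie below the other, both barriers taken in electronic energy above the reactant at its lowest located minimum at ωB97M-V/def2-TZVP//B3LYP-D3(BJ)/def2-SVP in the gas phase, came out 1.4 kcal/mol too small, which counts as a hit. Going from one member to the other, the barrier in electronic energy above the reactant at its lowest located minimum at ωB97M-V/def2-TZVP//B3LYP-D3(BJ)/def2-SVP in the gas phase of the 3-pyridyl member lies 2.9 kcal/mol above that of the 2-pyridyl member.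

Now look inside each transition state. Two bonds deserve your attention there: C1-C9 and N6-C2. By bond order is meant the Wiberg bond order in the IAO basis, at B3LYP-D3(BJ)/def2-SVP. Setting the two saddle points side by side, the two members are about the same in the C1-C9 distance, the N6-C2 distance, the share of its change in bond order that C1-C9 has made and the share of its change in bond order that N6-C2 has made, all at the transition state. Within each member, N6-C2 and C1-C9 are about equally far along at the transition state of the 2-pyridyl member, and at the transition state of the 3-pyridyl member, N6-C2 and C1-C9 are about equally far along.

Then ask where each saddle point sits on its path: the transition state is central in both members. At the far end of the step, the reaction energy in electronic energy between the separate, relaxed molecules of the two sides at ωB97M-V/def2-TZVP//B3LYP-D3(BJ)/def2-SVP in the gas phase for the 2-pyridyl member, -6.6 kcal/mol, and that for the 3-pyridyl member, -6.8 kcal/mol, are about the same.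

One pair of barriers remains for you to compare with the first: the barrier in electronic energy above the reactant at its lowest located minimum at B3LYP-D3(BJ)/def2-SVP in the gas phase for the 3-pyridyl member, 37.1 kcal/mol, is higher than that for the 2-pyridyl member, 34.1 kcal/mol.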